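Student: What can a forecaster who sees only the structures make of `C[C:4](=[CH2:5])/[CH:7]=[CH:2]/C.C[C:1]#[C:6]C#N>>C[C:4]1=[CH:7][C@@H:2](C)[C:6](C#N)=[C:1](C)[CH2:5]1`, and how does the calculation compare?

Tutor: The forecaster thought that the chain C5, C4, C7, C2 would act as the diene, with the triple bond between C1 and C6 as the dienophile. The step drawn here, read from left to right, is a Diels-Alder reaction with an alkyne as the dienophile. Partner A is `[CH2:5]=[C:4](C)/[CH:7]=[CH:2]/C`, which bears C2, C4, C5 and C7, and partner B is `C[C:1]#[C:6]C#N`, which bears C1 and C6.

Let us read the drawing slowly. C5 is a methylene end on C4, and C4 carries a methyl group. C7 is bonded to C4 and double bonded to C2, which carries the other methyl group of partner A. In partner B, C1 carries a methyl group and C6 carries the cyano group, with the triple bond between them. The new bonds are C5-C1 and C2-C6, and they close a six-membered ring. In the drawn product C4-C7 rises to a double bond, while C5-C4 and C7-C2 each drop to a single bond. The triple bond C1-C6 becomes a double bond.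

With the drawing in hand, we can follow the reasoning. The forecaster reasoned that the methyl groups on C4 and C2 would push electron density toward C5. It reasoned that the cyano group would leave C1 as the more electrophilic site. The forecaster concluded that C5 and C1 should be the natural pair. The forecaster expected C5-C1 to be the shorter of the two forming bonds at the transition state. It expected C2-C6 to stay longer because that bond would be less favoured electronically.

Next one would ask how high the barrier should be. The forecaster reasoned that the linear triple bond would have to bend, which should cost energy. It reasoned that the cyano group should activate the alkyne strongly and that the two methyl groups on the diene should help as well. The forecaster thought that the methyl group on C1 would offset this slightly. The forecaster concluded that the barrier should sit where these effects balance.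

The last question would be where the transition state should lie on the path. The forecaster argued that two strong new sigma bonds and a conjugated ring should make the step strongly downhill, though it was mistaken to call the ring conjugated, since the saturated carbons C2 and C5 separate the ring's double bonds. It concluded that the transition state should come early, with the forming bonds still long.

Now we can set the calculation beside all that. One convention comes next: unless the sentence names something else, read every energy as electronic energy with zero-point energy at B3LYP-D3(BJ)/def2-TZVP on geometries from B3LYP-D3(BJ)/def2-SVP in the gas phase and every barrier as measured from the separated molecules. The saddle point has a single imaginary frequency of 422i cm-1, and the path has a single stage. Going from the two molecules up to that point, the calculation arrives at a barrier that comes to 18.7 kcal/mol above the separated molecules, in electronic energy with zero-point energy at B3LYP-D3(BJ)/def2-TZVP//B3LYP-D3(BJ)/def2-SVP in the gas phase. The blind forecast of 21.0 kcal/mol for the barrier in electronic energy with zero-point energy above the separated molecules at B3LYP-D3(BJ)/def2-TZVP//B3LYP-D3(BJ)/def2-SVP in the gas phase turned out 2.3 kcal/mol too high. For the reaction as a whole, the calculation reaches a -51.3 kcal/mol reaction energy between the separate, relaxed molecules of the two sides, in electronic energy with zero-point energy at B3LYP-D3(BJ)/def2-TZVP//B3LYP-D3(BJ)/def2-SVP in the gas phase.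

Let us take the new bonds one at a time. The optimised saddle point has C5-C1 measuring 2.03 Å at the transition state. The forecast of 2.15 Å for C5-C1 turned out 0.12 Å too long, which counts as a hit. The same structure has C2-C6 measuring 2.68 Å. The forecast of 2.35 Å for C2-C6 turned out 0.33 Å too short. For scale, the finished ring has C5-C1 measuring 1.50 Å at the product end of the path and C2-C6 measuring 1.52 Å.

Now the frontier orbitals of the two molecules. The gap from the HOMO of partner B to the LUMO of partner A at B3LYP-D3(BJ)/def2-SVP, 7.4 eV, is larger than the gap from the HOMO of partner A to the LUMO of partner B at B3LYP-D3(BJ)/def2-SVP, 4.9 eV.

A word on terms: by bond order is meant the Wiberg bond order in the IAO basis, by charge the IAO charge, at B3LYP-D3(BJ)/def2-SVP. Between the two molecules, partner A has given up 0.19 e of charge at the transition state, and partner B has taken up 0.19 e of charge at the transition state. The imaginary mode itself is worth a look. C5-C1 makes up 89% of the stretching of the two forming bonds in the imaginary mode, and C2-C6 makes up 11% of the stretching of the two forming bonds in the imaginary mode.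

How far has each bond come at the saddle point? The forming bonds stand at a bond order of 0.44 for C5-C1 at the transition state and a bond order of 0.17 for C2-C6. Along partner A, the saddle point shows a bond order of 1.30 for C4-C7, a bond order of 1.43 for C5-C4 and a bond order of 1.60 for C7-C2. Partner B has a bond order of 2.25 for C1-C6. In terms of progress, C5-C1 stands at 43% of its change in bond order, and C2-C6 stands at 17% of its change in bond order. The two forming bonds have made 30% of their change in bond order on average. The blind forecast that the transition state would be early holds: the transition state is early.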